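`CC[c:8]1o[cH:5][cH:1][cH:4]1.Fc1cc(F)cc([CH:9]=[O:7])c1`

I start with the structures. An ethyl group sits on C8, next to the oxygen of a five-membered ring. C5 stands on the other side of that oxygen and carries a hydrogen. C1 and C4 lie between C5 and C8, and each carries a hydrogen. In the second molecule, C9 is an aldehyde carbon, double-bonded to O7. It holds a hydrogen and a benzene ring with two fluorine atoms.

The step as drawn is `CC[c:8]1o[cH:5][cH:1][cH:4]1.Fc1cc(F)cc([CH:9]=[O:7])c1>>CC[C@@:8]12O[C@@H:5]([CH:1]=[CH:4]1)[O:7][C@H:9]2c1cc(F)cc(F)c1`. As drawn, from left to right, this step is a hetero-Diels-Alder reaction of a diene with a heterodienophile.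

Now I go through the bonds. C8-C9 forms. C5-O7 forms. C9-O7 drops to a single bond. C4-C1 rises to a double bond. C8-C4 and C1-C5 drop to single bonds. The reacting atoms form a ring of six atoms at the transition state, and the shape is endo.

That gives me one saddle point and several open questions. How high is it? From where do I count? How far does the number move when the method for the energy changes?

I fix my convention before I quote anything. The level is ωB97M-V/def2-TZVP//B3LYP-D3(BJ)/def2-SVP in the gas phase, the energies are given in electronic energy and a barrier is counted from the separated molecules, unless something else is named. The calculation gives this step a 21.8 kcal/mol barrier above the separated molecules, in electronic energy at ωB97M-V/def2-TZVP//B3LYP-D3(BJ)/def2-SVP in the gas phase.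

I have a second possible starting point. The two molecules can sit together as a complex at the reactant end of the path, and that minimum is a zero of its own. The saddle point then carries a 26.4 kcal/mol barrier above the complex of the two partners, in electronic energy at ωB97M-V/def2-TZVP//B3LYP-D3(BJ)/def2-SVP in the gas phase.

I now check the gap between the two zeros at the level of the geometry. Counted from the complex of the two partners the barrier in electronic energy at B3LYP-D3(BJ)/def2-SVP in the gas phase is 6.3 kcal/mol higher than counted from the separated molecules. The depth of the complex is no sharp number here: in a double-zeta basis close partners borrow each other's basis functions, and that lowers both the complex and the transition state by a few kcal/mol against the separated molecules.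

I move on to the method and leave every structure untouched. What does each method give? With the saddle point and the minima on both sides kept as optimised at B3LYP-D3(BJ)/def2-SVP, the barrier in electronic energy above the separated molecules in the gas phase comes to 21.5 kcal/mol at B3LYP-D3(BJ)/def2-SVP, 23.2 kcal/mol at M06-2X/def2-TZVP, 17.2 kcal/mol at PBE0-D3(BJ)/def2-SVP, 24.8 kcal/mol at ωB97X-D/def2-TZVP and 21.8 kcal/mol at ωB97M-V/def2-TZVP.

I take the shifts one at a time. With B3LYP-D3(BJ)/def2-SVP as the reference, M06-2X/def2-TZVP//B3LYP-D3(BJ)/def2-SVP gives a barrier, counted from the separated molecules, that is 1.7 kcal/mol higher, in electronic energy in the gas phase. Next, with B3LYP-D3(BJ)/def2-SVP as the reference, PBE0-D3(BJ)/def2-SVP//B3LYP-D3(BJ)/def2-SVP gives a barrier, counted from the separated molecules, that is 4.3 kcal/mol lower, in electronic energy in the gas phase. Finally, with B3LYP-D3(BJ)/def2-SVP as the reference, ωB97X-D/def2-TZVP//B3LYP-D3(BJ)/def2-SVP gives a barrier, counted from the separated molecules, that is 3.3 kcal/mol higher, in electronic energy in the gas phase.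

One question remains: where does the step lead? The step has a 5.8 kcal/mol reaction energy between the minima at the two ends of the path, in electronic energy at ωB97M-V/def2-TZVP//B3LYP-D3(BJ)/def2-SVP in the gas phase. I also note a 13.1 kcal/mol reaction energy between the minima at the two ends of the path, in electronic energy at B3LYP-D3(BJ)/def2-SVP in the gas phase.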